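Both paths start from the same two molecules, the diene `C[C:6]1=[CH:1][CH:5]=[CH:4]C1` and the alkene `N#C/[CH:9]=[CH:2]/C#N`, and both change the same six bonds. The diene is a five-membered ring that carries a methyl group on C6. The alkene bears one cyano group on each of its two carbons, C9 and C2, on opposite sides of the double bond. In each path C6-C9 forms and C4-C2 forms. C6-C1 drops to a single bond, C5-C4 drops to a single bond, and C9-C2 drops to a single bond. C1-C5 rises to a double bond. At the saddle point the reacting atoms form a ring of six atoms in either case. The whole change, written for path 2, is `C[C:6]1=[CH:1][CH:5]=[CH:4]C1.N#C/[CH:9]=[CH:2]/C#N>>C[C@@:6]12C[C@@H:4]([CH:5]=[CH:1]1)[C@@H:2](C#N)[C@@H:9]2C#N`.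

The fork lies in the product alone. Path 2 ends at `C[C@:6]12[CH:1]=[CH:5][C@H:4](C1)[C@@H:2](C#N)[C@@H:9]2C#N`, path 1 at `C[C@:6]12[CH:1]=[CH:5][C@H:4](C1)[C@H:2](C#N)[C@H:9]2C#N`. The two bicyclic products have the same connectivity and differ in the configuration drawn at C2 and C9, the two carbons that hold the cyano groups. The two ends of the diene are unlike as well: C6 bears the methyl group, C4 a hydrogen. Several questions are open. How long are the two new bonds at each transition state? How evenly do they develop? How high is each barrier, counted from the common starting point?

Path 2 is taken up at its saddle point. The optimised structure has 2.34 Å for C6-C9 and 2.12 Å for C4-C2 at the transition state of path 2. A word on the scale is needed for what comes next: the bond orders are of Wiberg's kind, in the IAO basis, at B3LYP-D3(BJ)/def2-SVP. On that scale, on average the two forming bonds stand at 39% of their change in bond order at the transition state of path 2. The same analysis yields a synchronicity of 0.87 at the transition state of path 2.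

Path 1 is treated in the same way. Its saddle point shows 2.25 Å for C6-C9 and 2.20 Å for C4-C2 at the transition state of path 1. As for how far the bonds have come, on average the two forming bonds stand at 38% of their change in bond order. The spread among the changing bonds is expressed by a synchronicity of 0.95 at the transition state of path 1, and at the transition state of path 1, C4-C2 and C6-C9 are about equally far along.

Now the energies, for which one convention applies: barriers are counted from the separated molecules; unless something else is named they are given in electronic energy, in the gas phase, at ωB97M-V/def2-TZVP//B3LYP-D3(BJ)/def2-SVP. In the calculation, the barrier in electronic energy above the separated molecules at ωB97M-V/def2-TZVP//B3LYP-D3(BJ)/def2-SVP in the gas phase on path 2, 8.3 kcal/mol, and that on path 1, 8.3 kcal/mol, are about the same. Stated as a gap, the barrier in electronic energy above the separated molecules at ωB97M-V/def2-TZVP//B3LYP-D3(BJ)/def2-SVP in the gas phase of path 1 and that of path 2 lie 0.0 kcal/mol apart, which counts as about the same. On the question of selectivity, path 1 and path 2 lie too close to name a winner.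

What then sets the two transition states apart? The bond at the methyl-bearing carbon is the place to begin: C6-C9 at the transition state of path 2, 2.34 Å, is longer than that bond at the transition state of path 1, 2.25 Å. At the other end of the diene, C4-C2 at the transition state of path 1, 2.20 Å, is longer than that bond at the transition state of path 2, 2.12 Å. Does the overall progress of the new bonds differ? Here the mean share of their change in bond order that the two forming bonds have made at the transition state of path 2, 39%, and that at the transition state of path 1, 38%, are about the same. On the position of the saddle points along the way, the transition state is early in both paths. The evenness of the bond changes is a separate matter, and the synchronicity at the transition state of path 1, 0.95, is larger than that at the transition state of path 2, 0.87.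

The products remain to be compared, and the reaction energy in electronic energy between the separate, relaxed molecules of the two sides at ωB97M-V/def2-TZVP//B3LYP-D3(BJ)/def2-SVP in the gas phase on path 2, -34.0 kcal/mol, and that on path 1, -34.2 kcal/mol, are about the same. How do the barriers look at the level of the geometries themselves? There, the barrier in electronic energy above the separated molecules at B3LYP-D3(BJ)/def2-SVP in the gas phase on path 2, 3.6 kcal/mol, and that on path 1, 4.0 kcal/mol, are about the same.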